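`[Ni:4]([Br:2])(<-[P:5](c1c(cccc1)-c1c(OC)cccc1OC)(C1CCCCC1)C1CCCCC1)[CH2:3][CH2:6]c1sc(c(c1)-c1csc(n1)-c1cccnc1)Cl`

The organic partner is a thienylethyl chain, bound to Ni4 through its end carbon C3; the neighbouring carbon C6 carries a thiophene ring, and that ring holds a chlorine and a thiazole ring, which in turn bears a pyridine ring. The step is this: `[Ni:4]([Br:2])(<-[P:5](c1c(cccc1)-c1c(OC)cccc1OC)(C1CCCCC1)C1CCCCC1)[CH2:3][CH2:6]c1sc(c(c1)-c1csc(n1)-c1cccnc1)Cl>>[NiH:4]<-1([Br:2])(<-[P:5](C2CCCCC2)(c2c(cccc2)-c2c(OC)cccc2OC)C2CCCCC2)<-[CH:6](=[CH2:3]1)c1cc(c(s1)Cl)-c1nc(sc1)-c1cccnc1`

What happens here is the loss of a beta hydrogen from a nickel alkyl to the metal. What sits on the metal? At the start Ni4 carries a dimethoxybiphenylyl dicyclohexylphosphine and bromide. The origin of both energies and geometries is a neural network potential, OrbMol v2. At the start H6 and C6 are held by Ni4 in an agostic contact that is not drawn. By the drawing, Ni4-H6 forms, and C6-H6 breaks; C6 joins Ni4 as part of the bound alkene.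

The forecaster was given the drawing, the kind of step, the method and a note on the starting form, and no number. The forecaster took the start for a neutral nickel alkyl in which the beta hydrogen already leaned on the metal, so most of the cost of approach seemed paid and the step looked like a mere shift of H6 from C6 onto Ni4 within a tight ring. The forecaster reasoned that nickel, a first-row metal with a compact and fairly strong bond to hydrogen, offered a shallow path to the hydride-alkene form. The forecaster placed H6 opposite the bromide, a weak partner across the metal, where the incoming hydride met no strong donor, and judged C3 opposite P5 an uncomfortable arrangement that eased as C3 became the end of a side-on alkene. The thienyl ring on C6 seemed likely to support the partial positive charge there as H6 left, trimming the barrier a little. The phosphine, for all its bulk, was thought to leave this compact motion free, though it perhaps crowded the thienyl side. Since the agostic contact was already short, the forecaster put the saddle late in the hydrogen transfer, with the bond from Ni4 to H6 almost finished, and committed to a small barrier.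

At the start C3 stands across Ni4 from P5, at the end the former H6 from Br2; forms with the ligands rearranged were not examined. All three points were computed with paired spins, as a singlet. How far has the hydrogen travelled along the path? In the starting form Ni4-H6 is 1.62 Å, at the top of the barrier 1.44 Å, in the final form 1.44 Å. In the starting form C6-H6 stands at 1.22 Å. No length is given for C6-H6 at the saddle, where the method is less sure. The guess for Ni4-H6 at the saddle point, 1.48 Å, was 0.04 Å too long. Ni4-C6 is 2.12 Å in the starting form. Ni4-C3 passes from 1.89 Å in the starting form to 2.01 Å at the top of the barrier. At the top of the barrier Ni4-P5 comes to 2.19 Å; it is 2.27 Å in the starting form and 2.13 Å in the final form. Ni4-Br2 goes from 2.31 Å through 2.37 Å at the top of the barrier to 2.39 Å. At the top of the barrier C3-C6 measures 1.39 Å; it is 1.47 Å in the starting form and 1.35 Å in the final form.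

OrbMol v2 approximates ωB97M-V/def2-TZVPD; a small network taught at this level on similar steps corrected the electronic energies. Zero-point energy is left out of the electronic energies, and a hydrogen moves in this step. What does the step cost? The zero is the first minimum, in gas-phase electronic energy, unless said otherwise. The step crosses a barrier that comes to 2.5 kcal/mol in electronic energy. The path started from one starting conformer. The guess of 6.0 kcal/mol for the barrier in electronic energy was 3.5 kcal/mol too high. The end minus the start is 0.1 kcal/mol in electronic energy, too little to call one the lower. In one direction, forward or back, the barrier lies near the error of the method. The correction enters the electronic energy only, and the thermal terms are the potential's own. On that footing the step costs 2.0 kcal/mol as the free energy of activation at 298 K and one atmosphere (Grimme's treatment of low modes), and the free energy of the step at 298 K comes to 0.3 kcal/mol. The other steps of the cycle were not calculated.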